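I begin with the structures and commit to what they show. This is the step in front of me: `[CH:2]#[CH:8].c1cncc([S:4][OH:1])c1>>c1cncc([S@:4]([CH:8]=[CH2:2])=[O:1])c1`

On the left, C2 and C8 are the two carbons of a bare alkyne. Each carries one hydrogen and nothing else. S4 sits on a six-membered pyridine ring, at the carbon one position removed from the carbon next to the ring nitrogen. S4 also carries O1, and O1 carries H1.

On the right, the former H1 stands on C2 and S4 stands on C8. So two bonds form, C2-H1 and C8-S4, and one breaks, O1-H1. C2-C8 is drawn triple on the left and double on the right. The sulfur-oxygen link is drawn single on the left and double on the right. Nothing on the pyridine ring changes in the drawing.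

The step drawn here, read from left to right, is a syn addition of a sulfenic acid to an alkyne over five centres, giving the vinyl sulfoxide.

Now the calculation. The saddle point and the minima on both sides were optimised at B3LYP-D3(BJ)/def2-SVP. Every other level is a single point on those structures. I have three open questions. What shift does each of the other levels give? How high is the barrier at each level? What is the reaction energy at each level?

I need a convention for the energies. Unless something else is named, an energy here is an electronic energy at B3LYP-D3(BJ)/def2-SVP in the gas phase and a barrier is counted from the separated molecules.

Shifts come first, and I take the two levels in the order ωB97M-V/def2-TZVP, then ωB97X-D/def2-TZVP. With B3LYP-D3(BJ)/def2-SVP as the reference, ωB97M-V/def2-TZVP//B3LYP-D3(BJ)/def2-SVP gives a barrier, counted from the separated molecules, that is 5.4 kcal/mol higher, in electronic energy in the gas phase. For the second of the two, with B3LYP-D3(BJ)/def2-SVP as the reference, ωB97X-D/def2-TZVP//B3LYP-D3(BJ)/def2-SVP gives a barrier, counted from the separated molecules, that is 5.0 kcal/mol higher, in electronic energy in the gas phase.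

Now the barriers themselves. Level after level on the same structures (the saddle point and the minima on both sides, from B3LYP-D3(BJ)/def2-SVP), the barrier in electronic energy above the separated molecules in the gas phase reads 8.1 kcal/mol at B3LYP-D3(BJ)/def2-SVP, 13.5 kcal/mol at ωB97M-V/def2-TZVP and 13.1 kcal/mol at ωB97X-D/def2-TZVP.

One question remains: what separates the vinyl sulfoxide from its two starting molecules? In the calculation, the step carries a -25.9 kcal/mol reaction energy at B3LYP-D3(BJ)/def2-SVP in the gas phase, in electronic energy, between the separate, relaxed molecules of the two sides. The step also carries a -30.6 kcal/mol reaction energy at ωB97M-V/def2-TZVP//B3LYP-D3(BJ)/def2-SVP in the gas phase, in electronic energy, between the separate, relaxed molecules of the two sides. For the remaining level I write down a -32.7 kcal/mol reaction energy at ωB97X-D/def2-TZVP//B3LYP-D3(BJ)/def2-SVP in the gas phase, in electronic energy, between the separate, relaxed molecules of the two sides.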